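Question: for the rearrangement `C[N:5](O)[CH2:9][N:3]=[C:1](N)N>>C[N:5](O)[C:1](N)(N)[N:3]=[CH2:9]`, where along the path do the bonds change, where does the transition state lie, and how high is the barrier?

Start with what the drawn structures show. In the reactant `C[N:5](O)[CH2:9][N:3]=[C:1](N)N` the nitrogen N5 carries a methyl group and a hydroxy group and is joined to the methylene carbon C9. C9 is joined in turn to N3, and N3 is doubly bonded to C1, which bears two amino groups. In the product `[CH2:9]=[N:3][C:1](N)(N)[N:5](C)O` the same N5, still with its methyl and hydroxy groups, sits on C1, beside the two amino groups and N3. The bond N5-C1 forms and the bond C9-N5 breaks. As drawn, C1-N3 drops to a single bond and C9-N3 rises to a double bond. The reacting atoms N5, C9, N3 and C1 form a ring of four atoms at the transition state.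

From the structures alone, the forecaster reasoned that the motion is an addition of N5 to C1. It reasoned that N5-C1 should therefore run ahead of the cleavage of C9-N5. The path was expected to show two stages through a single transition state, addition and then cleavage. The forecaster judged that giving up the conjugation of the two amino groups with the double bond would make the step costly in energy, and it concluded that the transition state would be late. The four-center arrangement was expected to overlap poorly, and the methylene carbon was thought to offer no help to the departing nitrogen, so the forecaster expected a high barrier.

Two conventions are needed for the walk along the path. For the energies, barriers are counted from the minimum at the reactant end of the path; unless something else is named they are given in electronic energy, in the gas phase, at B3LYP-D3(BJ)/def2-SVP. For the bonds, by bond order is meant the Wiberg bond order in the IAO basis.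

The first place to look is the contact between N5 and C1, with the old bond from N5 to the methylene carbon beside it: at 24% of the stretch of the path in which the bonds change the electronic energy at B3LYP-D3(BJ)/def2-SVP in the gas phase is 49.3 kcal/mol above the minimum at the reactant end of the path, with N5-C1 at 1.91 Å (bond order 0.36), C9-N5 at 1.54 Å (0.89). The next thing to look at is the same pair of bonds at the top of the profile: at 56% of that stretch the energy is 57.4 kcal/mol, with N5-C1 at 1.70 Å (bond order 0.67), C9-N5 at 1.84 Å (0.57).

On the sequence of the two bonds: the blind forecast that N5-C1 would change before C9-N5 along the path holds: along the path N5-C1 changes before C9-N5. On the number of stages: the forecast that the path would run in two stages does not hold: the path runs in one stage. On the position of the transition state: the forecast that the transition state would be late does not hold: judged by how far the bond changes have come, the transition state is central.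

That leaves the height. For the path itself the calculation gives a barrier in electronic energy above the minimum at the reactant end of the path at B3LYP-D3(BJ)/def2-SVP in the gas phase that comes to 57.4 kcal/mol. A single-point energy on the same geometries gives a barrier in electronic energy above the minimum at the reactant end of the path at ωB97M-V/def2-TZVP//B3LYP-D3(BJ)/def2-SVP in the gas phase that comes to 57.8 kcal/mol. On the height of the barrier: the blind forecast of 40.0 kcal/mol for the barrier in electronic energy above the minimum at the reactant end of the path at B3LYP-D3(BJ)/def2-SVP in the gas phase came out 17.4 kcal/mol too low.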